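`[H]/N=[C:4](/[NH:9][CH3:8])[N:1](C)O`

Bonds to make and break. C8-N1 forms. C8-N9 breaks. N1-C4 breaks. That is the whole job as drawn, and I write it out as `[H]/N=[C:4](/[NH:9][CH3:8])[N:1](C)O>>C[N:1](O)[CH3:8].N=[C:4]=[NH:9]`.

I start from `[H]/N=[C:4](/[NH:9][CH3:8])[N:1](C)O`. C4 is the central carbon. It holds an imine nitrogen, the amine nitrogen N9 and the hydroxylamine nitrogen N1. The methyl carbon C8 hangs on N9. N1 already has a methyl group and a hydroxyl group of its own.

What has to happen? The methyl carbon C8 leaves N9 and lands on N1. N1 lets go of C4. Out come `C[N:1](O)[CH3:8]` and `N=[C:4]=[NH:9]`. In the second product C4 is drawn with a double bond to N9, where the reactant had a single one.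

I trace the reacting atoms: C8, N9, C4, N1. At the saddle point these close a ring of four atoms. I commit to that picture and go on.

Now I need an energy. The convention is stated once: what follows is electronic energy at B3LYP-D3(BJ)/def2-SVP in the gas phase wherever nothing else is named, with each barrier counted from the minimum at the reactant end of the path.

How high is the barrier at the geometry's own level? I note a barrier in electronic energy above the minimum at the reactant end of the path at B3LYP-D3(BJ)/def2-SVP in the gas phase that comes to 82.8 kcal/mol.

What do the other levels give for the same saddle point and the same minima? I take them one by one. The second entry is a barrier in electronic energy above the minimum at the reactant end of the path at B3LYP/def2-SVP//B3LYP-D3(BJ)/def2-SVP in the gas phase that comes to 84.1 kcal/mol. Next in line stands a barrier in electronic energy above the minimum at the reactant end of the path at M06-2X/def2-TZVP//B3LYP-D3(BJ)/def2-SVP in the gas phase that comes to 87.3 kcal/mol. The fourth entry is a barrier in electronic energy above the minimum at the reactant end of the path at ωB97M-V/def2-TZVP//B3LYP-D3(BJ)/def2-SVP in the gas phase that comes to 85.6 kcal/mol.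

Where do the products lie against the reactant? At the geometry's own level the calculation finds a 13.0 kcal/mol reaction energy in electronic energy between the minima at the two ends of the path at B3LYP-D3(BJ)/def2-SVP in the gas phase. The next level has an 11.7 kcal/mol reaction energy in electronic energy between the minima at the two ends of the path at B3LYP/def2-SVP//B3LYP-D3(BJ)/def2-SVP in the gas phase. Then comes a 12.9 kcal/mol reaction energy in electronic energy between the minima at the two ends of the path at M06-2X/def2-TZVP//B3LYP-D3(BJ)/def2-SVP in the gas phase. The list closes with a 13.1 kcal/mol reaction energy in electronic energy between the minima at the two ends of the path at ωB97M-V/def2-TZVP//B3LYP-D3(BJ)/def2-SVP in the gas phase.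

Now the shifts against the geometry's own level, in the same order. As for dispersion, at B3LYP-D3(BJ)/def2-SVP, in electronic energy, the D3(BJ) dispersion term lowers the barrier, counted from the minimum at the reactant end of the path, by 1.3 kcal/mol. In electronic energy in the gas phase, the change from B3LYP-D3(BJ)/def2-SVP to M06-2X/def2-TZVP//B3LYP-D3(BJ)/def2-SVP raises the barrier, counted from the minimum at the reactant end of the path, by 4.5 kcal/mol. In electronic energy in the gas phase, the change from B3LYP-D3(BJ)/def2-SVP to ωB97M-V/def2-TZVP//B3LYP-D3(BJ)/def2-SVP raises the barrier, counted from the minimum at the reactant end of the path, by 2.8 kcal/mol.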